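`C[C:1](=[O:6])/[CH:3]=[C:9](/c1ccc(Cl)cc1)[CH3:7]`

An acetyl group stands on C3 and a para-chlorophenyl group on C9 at the two ends of the carbon-carbon double bond of the enone `C[C:1](=[O:6])/[CH:3]=[C:9](/c1ccc(Cl)cc1)[CH3:7]`, and the product as drawn is `C/[C:1]([OH:6])=[CH:3]/[C:9](c1ccc(Cl)cc1)=[CH2:7]`. As drawn, from left to right, this step is a [1,5] sigmatropic shift of hydrogen from a methyl group, cis to the carbonyl group, to the oxygen of an enone or enal, giving a dienol. C9 also carries the methyl carbon C7, and H7 is one of the three hydrogens on C7. C3 bears a single hydrogen and links C9 to the carbonyl carbon C1. Besides O6 and C3, C1 bears the methyl group of the acetyl unit. In the reactant, O6 is bonded to C1 alone. The atoms O6, C1, C3, C9 and C7 form an open chain of five atoms, with H7 attached at its C7 end. In the step, the H7-C7 bond breaks and the H7-O6 bond forms. Along the chain, C1-O6 drops to a single bond, C3-C1 rises to a double bond, C9-C3 drops to a single bond, and C7-C9 rises to a double bond. In the dienol, O6 now bears the former H7 as a hydroxyl group on C1, and C7, left with two hydrogens, is a terminal methylene carbon. In this class one molecule passes through the saddle point; level, geometries and harmonic frequencies: B3LYP-D3(BJ)/def2-SVP; an ideal gas, 298.15 K, 1 atm; barriers count from the reactant at its lowest located minimum. A free energy of activation holds more than the electronic barrier: the changes in zero-point energy and thermal enthalpy, and the entropy change times minus the temperature. A barrier of 24.6 kcal/mol in free energy stands beside this step's electronic barrier of 26.1 kcal/mol: the correction is -1.5 kcal/mol. With 225 of the class's steps counted the median correction is -1.6 kcal/mol; four in five range from -2.0 kcal/mol to -1.2 kcal/mol; the step told here lies inside that range. To estimate a further step of this class, take 1.6 kcal/mol off its electronic barrier and expect to be within 0.4 kcal/mol, as for at least four in five counted steps. 26.1 kcal/mol less 1.6 kcal/mol leaves 24.5 kcal/mol; computed: 24.6 kcal/mol; the gap, 0.1 kcal/mol, lies inside the margin.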